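How high is the barrier for this step, and what does its transition state look like: `N#Cc1ccc(-c2cnc[c:6]([N:8]=[N+:5]=[N-:9])[n:1]2)cc1>>N#Cc1ccc(-c2cnc[c:6]3[n:8][n:5][n:9][n:1]23)cc1`?

The forecaster pictured the end of the azide chain, N9, bonding to the ring nitrogen N1 in one concerted closure. Let us check that against the drawing, atom by atom. The step drawn here, read from left to right, is an azide-tetrazole ring closure. On the left, the chain runs from C6 through N8 and N5 to N9, and C6 is bonded to N1. The ring carbon on the other side of N1 carries the cyanophenyl group, and the second ring nitrogen stands opposite N1. On the right, N9 is bonded to N1. The product therefore carries a five-membered ring fused to the six-membered ring, and the cyano group at the far end of the molecule is drawn alike on both sides.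

Now follow the reasoning that came before any number. The forecaster reasoned that the barrier would depend on how readily the lone pair of N1 could attack N9. In the forecaster's view the second ring nitrogen and the cyanophenyl group would both drain electron density. That should leave N1 a poor donor and push the barrier up. The forecaster argued that the electron-poor ring should also accept the negative charge developing on N8 more willingly, and that forming the new five-membered ring should give some energetic help. The forecaster concluded that the barrier should lie a little above that of an azide on a plainer ring. The forecaster assumed that closures of this sort reach their saddle point at a characteristic length of the new bond. It reasoned that this should place the saddle point midway in distance and in electronic change, and that the transition state would be central.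

Now we can turn to the calculation, taking the energy of the climb before the geometry. Unless something else is named, barriers are counted from the minimum at the reactant end of the path and given in electronic energy, in the gas phase, at ωB97M-V/def2-TZVP//B3LYP-D3(BJ)/def2-SVP. The saddle point on this path has a single imaginary frequency of 311i cm-1. The climb to it comes out as a 21.1 kcal/mol barrier at ωB97M-V/def2-TZVP//B3LYP-D3(BJ)/def2-SVP in the gas phase, in electronic energy, above the minimum at the reactant end of the path. The blind forecast of 23.0 kcal/mol for the barrier in electronic energy above the minimum at the reactant end of the path at ωB97M-V/def2-TZVP//B3LYP-D3(BJ)/def2-SVP in the gas phase turned out 1.9 kcal/mol too high, which counts as a hit. The complete step comes with a -0.7 kcal/mol reaction energy at ωB97M-V/def2-TZVP//B3LYP-D3(BJ)/def2-SVP in the gas phase, in electronic energy, between the minima at the two ends of the path.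

Next, look at the new bond itself. The optimised structure of the transition state has N1-N9 at 1.93 Å at the transition state. The forecast of 2.00 Å for N1-N9 turned out 0.07 Å too long, which counts as a hit. The closed ring has N1-N9 at 1.35 Å at the product end of the path.

One definition is needed for the last question. By bond order is meant the Wiberg bond order in the IAO basis, by charge the IAO charge, at B3LYP-D3(BJ)/def2-SVP. In those terms, we can ask how far the changing bonds have come by the saddle point. The calculation shows N1-N9 with a bond order of 0.50 at the transition state, C6-N8 with a bond order of 1.22 and N5-N9 with a bond order of 2.05. N1-N9 has made 41% of its change in bond order. The blind forecast that the transition state would be central holds: the saddle point is central.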